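Start with the frontier orbital energies of the two molecules in this step: `[CH2:5]=[O+:2][O-:1].Cc1cccc(CC[OH:4])c1>>Cc1cccc(CC[O:4][CH2:5][O:2][OH:1])c1`. Here partner A is `[CH2:5]=[O+:2][O-:1]`, which bears O1, O2 and C5, and partner B is `Cc1cccc(CC[OH:4])c1`, which bears O4 and H4. The calculation places the HOMO of partner A at -6.7 eV at B3LYP-D3(BJ)/def2-SVP and the LUMO of partner A at -2.6 eV at B3LYP-D3(BJ)/def2-SVP. Beside them stand the HOMO of partner B at -6.4 eV at B3LYP-D3(BJ)/def2-SVP and the LUMO of partner B at -0.1 eV at B3LYP-D3(BJ)/def2-SVP. Which filled orbital and which empty orbital make the closer pair? The gap from the HOMO of partner B to the LUMO of partner A at B3LYP-D3(BJ)/def2-SVP, 3.8 eV, is smaller than the gap from the HOMO of partner A to the LUMO of partner B at B3LYP-D3(BJ)/def2-SVP, 6.7 eV.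

As drawn, from left to right, this step is an addition of the O-H bond of a single water or alcohol molecule across a carbonyl oxide, computed in the gas phase.

Now read the drawing. In partner A, C5 carries two hydrogens and is double-bonded to O2. O2 bears a formal plus charge and is joined to O1, which bears a formal minus charge. In partner B, O4 holds H4 and stands at the end of a two-carbon chain leading to a benzene ring with a methyl group on it. Two bonds form, C5-O4 and O1-H4, and one breaks, O4-H4. C5-O2 drops to a single bond. H4 has to travel from O4 to O1, across the reacting atoms of both partners. Does this happen in one passage or through a stopover? How far has each bond got at the saddle point, and what does the climb cost?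

Take the hydrogen's old bond as the reference: the path opens with an O4-H4 distance of 0.99 Å at the reactant end of the path. The saddle point has C5-O4 at 2.05 Å and O1-H4 at 1.48 Å and O4-H4 at 1.07 Å at the transition state. At the far end of the path stand a C5-O4 distance of 1.40 Å at the product end of the path and an O1-H4 distance of 0.97 Å. The optimised structure has a single imaginary frequency of 373i cm-1. What moves in that mode? In the calculation, O1-H4 makes up 53% of the stretching of the three forming and breaking bonds in the imaginary mode, and C5-O4 makes up 35% of the stretching of the three forming and breaking bonds in the imaginary mode.

How far has each bond come in electronic terms? For this reading, the charges are IAO charges and the bond orders are of Wiberg's kind, in the IAO basis, at B3LYP-D3(BJ)/def2-SVP. C5-O4 has made 31% of its change in bond order at the transition state. O1-H4 has made 20% of its change in bond order. O4-H4 has made 19% of its change in bond order. What about the hydrogen's two bonds as a pair? O1-H4 and O4-H4 are about equally far along at the transition state, and along the path O1-H4 and O4-H4 change together. Where between the two ends does the structure lie? On average the three forming and breaking bonds stand at 23% of their change in bond order at the transition state, and the saddle point is early. As for the route, the path runs in one stage. The old double bond at this point shows a C5-O2 bond order of 1.45 at the transition state.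

Which partner gives electrons on the way up? Partner B has given up 0.07 e of charge at the transition state, and partner A has taken up 0.07 e of charge at the transition state. On the oxygen of partner B, the calculation shows a charge of -0.57 e on O4 at the reactant end of the path and a charge of -0.48 e on O4 at the transition state.

What does it cost to bend each partner into shape, and how high is the climb? From here on, unless the sentence names something else, read every energy as electronic energy at ωB97M-V/def2-TZVP on geometries from B3LYP-D3(BJ)/def2-SVP in the gas phase and every barrier as measured from the separated molecules. The electronic distortion energy of partner A at B3LYP-D3(BJ)/def2-SVP in the gas phase, 11.9 kcal/mol, is larger than that of partner B, 8.1 kcal/mol. Against that cost stands an electronic interaction energy of -32.0 kcal/mol between the two distorted partners at the transition state at B3LYP-D3(BJ)/def2-SVP in the gas phase.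

For the climb itself, the calculation gives a barrier that comes to -10.5 kcal/mol above the separated molecules, in electronic energy at ωB97M-V/def2-TZVP//B3LYP-D3(BJ)/def2-SVP in the gas phase. The same saddle point carries a barrier that comes to 4.7 kcal/mol above the complex of the two partners, in electronic energy at ωB97M-V/def2-TZVP//B3LYP-D3(BJ)/def2-SVP in the gas phase.

The separated molecules first bind to a complex that lies 15.2 kcal/mol below them; the saddle point lies above that complex and below the separated molecules: hence the minus sign.

Where does the step end? Its balance is a -57.4 kcal/mol reaction energy between the separate, relaxed molecules of the two sides, in electronic energy at ωB97M-V/def2-TZVP//B3LYP-D3(BJ)/def2-SVP in the gas phase.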